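`Br[C:2]#[N+:1][O-:6].C[C:3](C1CC1)=[S:9]`

"What else changes along with the barrier when the group on C2 of this reacting pair is swapped?" That is a good question, and the patient way to answer it is to begin with the drawings.

Take the bromo member as drawn: `Br[C:2]#[N+:1][O-:6].C[C:3](C1CC1)=[S:9]>>C[C@@:3]1(C2CC2)[O:6][N:1]=[C:2](Br)[S:9]1`. On the left, C2 carries a bromine atom and a triple bond to N1. N1 carries O6, and the formal charges sit on these two atoms, plus on N1 and minus on O6. The second molecule, `C[C:3](=[S:9])C1CC1`, is the same in all four members. Its C3 bears a methyl group and a cyclopropyl ring, and C3 is joined to S9 by a double bond.

Now follow the atoms across the arrow. C2-S9 forms and O6-C3 forms, and these two new bonds close a ring of C2, N1, O6, C3 and S9. S9-C3 drops to a single bond, and C2-N1 is drawn as a double bond in the product. All four members share this bond change, and in all four the reacting atoms form a ring of five atoms at the transition state.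

What differs sits in one place: the group on C2, directly on a reacting atom, the one that takes up S9. The varied partners are `[O-:6][N+:1]#[C:2]Br` for the bromo member, `CC(C)[C:2]#[N+:1][O-:6]` for the isopropyl member, `N#C[C:2]#[N+:1][O-:6]` for the cyano member and `[O-:6][N+:1]#[C:2]Cl` for the chloro member. Sorted by the atom bound to C2, they fall into two pairs. In the bromo and chloro members a halogen atom sits on C2. In the isopropyl and cyano members a carbon atom sits there: in the isopropyl member that carbon carries two methyl groups, and in the cyano member it has a triple bond to nitrogen.

Three questions are now open. How high is the barrier in each member? What do the transition states look like? And how does the energy of the whole reaction run from member to member?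

For the energies, one convention holds from here on: the level is ωB97M-V/def2-TZVP//B3LYP-D3(BJ)/def2-SVP in the gas phase, the energies are given in electronic energy and a barrier is counted from the separated molecules, unless something else is named. Take the bromo and isopropyl members, one with a halogen on C2 and one with a carbon there: the barrier in electronic energy above the separated molecules at ωB97M-V/def2-TZVP//B3LYP-D3(BJ)/def2-SVP in the gas phase for the bromo member, 3.9 kcal/mol, and that for the isopropyl member, 3.6 kcal/mol, are about the same. The chloro and cyano members form a second pair of this kind: the barrier in electronic energy above the separated molecules at ωB97M-V/def2-TZVP//B3LYP-D3(BJ)/def2-SVP in the gas phase for the chloro member, 2.7 kcal/mol, is lower than that for the cyano member, 6.8 kcal/mol. Across the series the calculation finds a range of 4.1 kcal/mol between the lowest and the highest value of the barrier in electronic energy above the separated molecules at ωB97M-V/def2-TZVP//B3LYP-D3(BJ)/def2-SVP in the gas phase in the series.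

Now look at the saddle points themselves. To talk about how far a bond has come, we need a yardstick: the bond orders are of Wiberg's kind, in the IAO basis, at B3LYP-D3(BJ)/def2-SVP. The transition state is early in all four members.

Where do the atoms of each new bond stand at that point? Start with C2-S9: in rising order of the length of C2-S9 at the transition state: the cyano member, 2.43 Å, and the isopropyl member, 2.45 Å, about the same; the bromo member, 2.49 Å, and the chloro member, 2.52 Å, about the same. Now O6-C3: in rising order of the length of O6-C3 at the transition state: the isopropyl member, 2.30 Å; the bromo member, 2.43 Å, and the cyano member, 2.44 Å, and the chloro member, 2.46 Å, about the same.

Distances are one measure, and the change in bond order is another. For the two members with a halogen on C2, on average the two forming bonds stand at 19% of their change in bond order at the transition state of the chloro member, and on average the two forming bonds stand at 21% of their change in bond order at the transition state of the bromo member. For the two with a carbon there, on average the two forming bonds stand at 23% of their change in bond order at the transition state of the cyano member, and on average the two forming bonds stand at 25% of their change in bond order at the transition state of the isopropyl member.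

How evenly do the two new bonds change? In rising order of the synchronicity at the transition state: the cyano member, 0.79; the bromo member, 0.87, and the chloro member, 0.87, about the same; the isopropyl member, 0.94. C2-S9 and O6-C3 are about equally far along at the transition state of the isopropyl member.

Now the reaction energies. In rising order of the reaction energy in electronic energy between the separate, relaxed molecules of the two sides at ωB97M-V/def2-TZVP//B3LYP-D3(BJ)/def2-SVP in the gas phase: the chloro member, -53.6 kcal/mol; the bromo member, -50.9 kcal/mol; the cyano member, -45.3 kcal/mol, and the isopropyl member, -45.1 kcal/mol, about the same. Does the reaction energy go along with the barrier here? Among the four members, in every pair that differs in both, the lower barrier in electronic energy above the separated molecules at ωB97M-V/def2-TZVP//B3LYP-D3(BJ)/def2-SVP in the gas phase goes with the lower reaction energy between the separate, relaxed molecules of the two sides; in one further pair the barrier differs though the reaction energy does not.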